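Reading from the reaction as drawn, `C[C:7]1=[C:5](c2ccccc2F)[CH2:1][N:6]=[N:8][CH2:9]1>>C[C:7]([C:5](c1ccccc1F)=[CH2:1])=[CH2:9].[N:6]#[N:8]`, the substituents stand on the two alkene carbons of the ring: C7 bears a methyl group, and C5 bears a phenyl ring with fluorine ortho to the point of attachment. C5 and C7 are joined by the ring's double bond. Next to them lie two methylene carbons, C1 bonded to C5 and C9 bonded to C7. Each methylene carbon holds a nitrogen, C1 holding N6 and C9 holding N8, and N6 and N8 are joined by a double bond. These atoms close a six-membered ring. The two nitrogens bear no substituent, and the methylene carbons bear hydrogens alone. The two halves of the ring differ as drawn: C1 stands beside the aryl-bearing carbon, C9 beside the methyl-bearing carbon. No atom carries a formal charge in any of the three structures.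

On the right of the arrow stand dinitrogen and an open chain of four carbons, C1, C5, C7 and C9, with the fluorophenyl ring on C5 and the methyl group on C7. That chain is a diene. Two bonds must therefore break, C1-N6 and C9-N8, and no bond forms between atoms that were unbonded in the reactant. The four remaining ring bonds survive, each with a changed order as drawn. Neither the methyl group nor the fluorophenyl ring carries a bond that changes. The calculation describes this whole change by one saddle point with a minimum on each side. How high is that saddle point?

Each number in a solvent rests on single points at the gas-phase geometries, in electronic energy at B3LYP-D3(BJ)/def2-SVP, and is set against the gas phase; the barrier is counted from the minimum at the reactant end of the path; up to 0.5 kcal/mol counts as about the same. For the loss of dinitrogen from the ring, the calculation arrives at a barrier of 11.6 kcal/mol in the gas phase. For acetonitrile, the conductor-like model raises the barrier by 2.1 kcal/mol; SMD raises it by 3.0 kcal/mol. For toluene, the conductor-like model raises the barrier by 1.2 kcal/mol; SMD raises it by 1.8 kcal/mol. In the conductor-like model the barrier comes out 0.9 kcal/mol higher in acetonitrile than in toluene. Charges are IAO charges. The labelled atoms are, as drawn, the four ring carbons C1, C5, C7 and C9 and the two ring nitrogens N6 and N8; at them C1-N6 and C9-N8 break, C1-C5 and C7-C9 rise to double bonds, C5-C7 drops to a single bond, and N8-N6 rises to a triple bond. Signs aside, the labelled atoms bear about as much charge at the transition state as at the reactant end of the path. In every 100 steps computed alike whose labelled atoms bear about as much charge, signs aside, at the transition state, acetonitrile in the conductor-like model lowers the barrier in 48, raises it in 17 and leaves it about the same in 35: this step belongs to the 17 with the higher barrier; in SMD acetonitrile raises this step's barrier.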